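A: On seeing the structures, the forecaster thought of a four-centre loss of dihydrogen from saturated carbon. It reasoned that such a step should be among the most demanding that a single molecule can undergo.

B: Let me set down the drawing so that we both have it. The reactant is `C[C@@H]1OC[C@H](C)O1`, a five-membered ring with two oxygens in it; with labels it reads `C[C@@H]1OC[C@H:1]([CH3:8])O1`. C1 is a ring carbon that carries H1 and the methyl carbon C8. H8 is one of the hydrogens on C8.

A: The products are `[CH2:8]=[C:1]1CO[C@@H](C)O1` and `[H][H]`. C8-H8 breaks and C1-H1 breaks. H8-H1 forms, and C8-C1 rises to a double bond. The reacting atoms form a ring of four atoms at the transition state.

B: How did the forecaster get from there to a barrier?

A: The forecaster pictured the two hydrogens having to come close while their bonds to carbon would be only partly broken. It reasoned that the transition state would carry little of the stabilisation that either side enjoys. The forecaster argued that oxygen on C1 would let that carbon bear positive charge as H1 left with its electron pair, so that H1 would be hydride-like and H8 proton-like. The forecaster thought that oxygen lone pairs would stabilise the new double bond, and it reasoned that the reaction would then cost a little less than for a plain alkane. So it expected a barrier somewhat under the very highest values for eliminations of this kind.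

B: And the look of the saddle point?

A: The forecaster expected a late transition state. It expected C8-H8 to be moderately stretched, and it expected H8-H1 to be close to a real bond already.

B: Then the calculation. Whose numbers are we about to hear?

A: That needs saying in full. The saddle point and the energies at B97-D3/def2-mSVP are those of the data set of Grambow, Pattanaik and Green: enthalpies in the gas phase, each side as the set optimised it, the molecules of a side together as one complex. The set checked that the motion of the imaginary mode fits the bonds that change and reports no path followed down from the saddle point. Bond orders (Wiberg, IAO basis) and IAO charges are ours, at B3LYP-D3(BJ)/def2-SVP on the set's geometries, as is any energy named at that level.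

B: What do the changing bonds measure?

A: For the two bonds to carbon the calculation gives a C8-H8 distance of 1.10 Å in the reactant and a C1-H1 distance of 1.11 Å. Next to these stand 1.27 Å for H8-H1 and 1.40 Å for C8-H8 and 1.84 Å for C1-H1 at the transition state. On the two stretched bonds to carbon: C8-H8 at the transition state, 1.40 Å, is shorter than C1-H1, 1.84 Å. For the dihydrogen molecule the calculation gives an H8-H1 distance of 0.75 Å in the products' complex.

B: And the bond orders?

A: The calculation gives H8-H1 with a bond order of 0.20 at the transition state, C8-H8 with a bond order of 0.35 and C1-H1 with a bond order of 0.22. For the bond between the two carbons it gives C8-C1 with a bond order of 1.14. On how far each has come: H8-H1 has made 20% of its change in bond order, C8-H8 has made 64% of its change in bond order, and C1-H1 has made 76% of its change in bond order.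

B: What does that say of the methyl hydrogen's two bonds?

A: C8-H8 is further along than H8-H1 at the transition state. The three forming and breaking bonds have made 53% of their change in bond order on average at the transition state. The calculation also gives a synchronicity of 0.69 at the transition state.

B: Where does the charge sit on the two hydrogens?

A: The calculation puts 0.11 e on H1 in the reactant and 0.13 e on H8. It puts -0.37 e on H1 at the transition state and 0.25 e on H8. On the two carbons it puts 0.33 e on C1 and -0.53 e on C8.

B: And the mode?

A: The calculation gives a single imaginary frequency of 2239i cm-1.

B: How high does the saddle point stand?

A: The calculation gives a 99.5 kcal/mol barrier above the reactant. For the step as a whole it gives a reaction energy of 22.9 kcal/mol. For the way back it gives a reverse barrier of 76.6 kcal/mol above the products' complex.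

B: Now item by item. On the barrier: the blind forecast of 104.0 kcal/mol for the barrier came out 4.5 kcal/mol too high.

A: On the character of the transition state: the blind forecast that the transition state would be late does not hold: the saddle point is central.

B: On the bond between the two hydrogens: the blind forecast of 1.00 Å for H8-H1 at the transition state came out 0.27 Å too short.

A: On the methyl carbon and its hydrogen: the forecast of 1.40 Å for C8-H8 came out exactly right, which counts as a hit.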